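Let us start with what the drawing gives us. The reactant `Fc1cccc([C@@:2]23[CH:7]=[CH:3][C@@H:1](O2)[C:8](C(F)(F)F)=[C:6]3C(F)(F)F)c1` is an oxygen-bridged bicycle. The bridgehead C1 carries a hydrogen, and the bridgehead C2 carries the aryl group. C6 and C8 each carry a trifluoromethyl group. Two bonds break, C2-C7 and C1-C3, so C3 and C7 leave as acetylene and the other five ring atoms stay behind as a furan. We change one thing: the 3-fluorophenyl group on C2 gives way to the 2-chlorophenyl group of `FC(F)(F)[C:8]1=[C:6](C(F)(F)F)[C@@:2]2(c3ccccc3Cl)[CH:7]=[CH:3][C@@H:1]1O2`. C2 is an atom that loses a bond, and the group we vary stands right on it.

The forecaster reasoned that the shared bicyclic core and its two trifluoromethyl groups would set the bulk of the barrier. The aryl group should modulate it only through weak conjugation with the forming furan and through contact with its neighbours at C2. An ortho chlorine should find relief as C2 flattens, which would slightly lower the barrier of the 2-chlorophenyl member. That chlorine should also twist the aryl ring out of the plane of the emerging furan, and that twist would weaken the conjugation. The forecaster judged that the meta fluorine would hardly matter. The forecaster concluded that the two small effects would nearly cancel and that the two barriers would come out about the same.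

Barriers are counted from the reactant at its lowest located minimum; unless something else is named they are given in electronic energy, in the gas phase, at ωB97M-V/def2-TZVP//B3LYP-D3(BJ)/def2-SVP. The blind forecast that the two barriers would come out about the same does not hold: the barrier in electronic energy above the reactant at its lowest located minimum at ωB97M-V/def2-TZVP//B3LYP-D3(BJ)/def2-SVP in the gas phase for the 3-fluorophenyl member, 39.8 kcal/mol, is lower than that for the 2-chlorophenyl member, 41.7 kcal/mol. On the size of the gap, the blind forecast of 0.7 kcal/mol for the gap between the two barriers in electronic energy above the reactant at its lowest located minimum at ωB97M-V/def2-TZVP//B3LYP-D3(BJ)/def2-SVP in the gas phase came out 1.2 kcal/mol too small.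

Going from the 3-fluorophenyl member to the 2-chlorophenyl member, the barrier in electronic energy above the reactant at its lowest located minimum at ωB97M-V/def2-TZVP//B3LYP-D3(BJ)/def2-SVP in the gas phase of the 2-chlorophenyl member lies 1.9 kcal/mol above that of the 3-fluorophenyl member.

Now we go to the saddle points. The bond orders are of Wiberg's kind, in the IAO basis, at B3LYP-D3(BJ)/def2-SVP. The aryl group stands on C2. The bond to ask about next is C2-C7. The 3-fluorophenyl member has C2-C7 measuring 2.19 Å at the transition state of the 3-fluorophenyl member, and the 2-chlorophenyl member has C2-C7 measuring 2.22 Å at the transition state of the 2-chlorophenyl member.

Then we turn to C1-C3, the bond at the other bridgehead. C1-C3 at the transition state of the 3-fluorophenyl member, 2.06 Å, is shorter than C2-C7, 2.19 Å. C1-C3 at the transition state of the 2-chlorophenyl member, 2.04 Å, is shorter than C2-C7, 2.22 Å.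

How far have the bonds come? The two members are about the same in the C1-C3 distance, the share of its change in bond order that C2-C7 has made and the share of its change in bond order that C1-C3 has made, all at the transition state. Where on the path do the saddle points sit? The transition state is central in both members.

And where does the step end? With the furan and acetylene apart, the reaction energy in electronic energy between the separate, relaxed molecules of the two sides at ωB97M-V/def2-TZVP//B3LYP-D3(BJ)/def2-SVP in the gas phase for the 3-fluorophenyl member, 14.6 kcal/mol, and that for the 2-chlorophenyl member, 14.2 kcal/mol, are about the same.

We can also read the pair of barriers at the level of the geometries, where the barrier in electronic energy above the reactant at its lowest located minimum at B3LYP-D3(BJ)/def2-SVP in the gas phase for the 2-chlorophenyl member, 36.3 kcal/mol, is higher than that for the 3-fluorophenyl member, 34.0 kcal/mol.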